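The question: which bonds change in `COc1cccc(-c2cc[c:8]([N+:2]#[C-:4])cc2)c1>>COc1cccc(-c2cc[c:8]([C:4]#[N:2])cc2)c1`, and how high is the barrier of this step?

The answer starts at the reacting atoms. C8 is a carbon of a benzene ring, and the isocyano group sits on it through N2, with C4 as the terminal atom of that group. The neighbours of C8 inside the ring are two carbons that each carry a hydrogen. At the para position to C8 the ring bears a second benzene ring through a single carbon-carbon bond, and that second ring carries a methoxy group meta to the link. As drawn, N2 has a formal plus charge and C4 a formal minus charge, and a triple bond joins the two. C4 has no other neighbour, and C8 is the one further neighbour of N2.

On the product side the same atoms are connected differently: C8 carries C4, C4 carries N2, and N2 is the terminal atom of a cyano group with no formal charges. A triple bond joins N2 and C4 on both sides, so that link shows no change in the drawing. The methoxy group, the second ring and every ring hydrogen are also drawn alike on both sides. Reactant and product are isomers, with one molecule going in and one coming out. Two bonds change: C8-C4 forms and C8-N2 breaks. The group on C8 is thus turned end for end. What remains is the height of the barrier for this turn.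

No structure was relaxed in a solvent: each number there rests on single points at the gas-phase geometries and is set against the gas phase; energies are electronic, at B3LYP-D3(BJ)/def2-SVP, the barrier counted from the minimum at the reactant end of the path; 0.5 kcal/mol or less counts as about the same. For this rearrangement the calculation finds a barrier of 42.0 kcal/mol in the gas phase. C8 carries N2 at the reactant end of the path and C4 at the product end. For acetonitrile, the conductor-like model raises the barrier by 0.2 kcal/mol; SMD lowers it by 0.6 kcal/mol: the first counts as about the same as in the gas phase. For toluene, the conductor-like model raises the barrier by 0.1 kcal/mol; SMD lowers it by 0.4 kcal/mol: both count as about the same as in the gas phase. Acetonitrile and toluene leave the barrier about where the other does, 0.1 kcal/mol apart, both in the conductor-like model. Charges are IAO charges. The labelled atoms are, as drawn, the ring carbon C8 and the nitrogen N2 and carbon C4 of the isocyano group; C8-C4 forms and C8-N2 breaks. Signs aside, the labelled atoms bear about as much charge at the transition state as at the reactant end of the path. Take 100 steps computed alike whose labelled atoms bear about as much charge, signs aside, at the transition state: acetonitrile in the conductor-like model lowers the barrier in 54 of them, leaves it about the same in 33 and raises it in 13; this step is among the 33 with about the same barrier; in SMD acetonitrile lowers this step's barrier.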